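What could the forecaster see? It saw the structures and the bonds that change. It saw what was asked. It saw no number of the calculation. I begin from the same place, with the step as drawn: `[NH2+:6]([C@](Oc1ccccc1)([O-:8])OC(C)(C)C)[C@@H]1[C@@H](OCCn2nnc(Cn3cnc4c3ncnc4N)c2)[C@@H]([C@H]([C@H](N)C1)O)O.[c:2]1([nH:9]cccc1)=[O:4]>>[C@@H]1([NH:6][C@@](OC(C)(C)C)([OH:8])Oc2ccccc2)[C@H]([C@@H]([C@H]([C@H](N)C1)O)O)OCCn1cc(Cn2c3c(c(N)ncn3)nc2)nn1.c1ccc[n:9][c:2]1[OH:4]`

The change drawn is a proton relay through 2-pyridone that turns a zwitterionic tetrahedral adduct into the neutral form.

I read the left side. N6 carries H6 and a formal plus charge. O8 carries a formal minus charge. Both sit on one carbon, and that carbon also bears a tert-butoxy oxygen and a phenoxy oxygen. In the pyridone, N9 carries H9 and C2 carries O4. I read the right side. O8 carries the former H9, O4 carries the former H6, and N6 and N9 have lost theirs. Two bonds form: O8-H9 and H6-O4. Two break: N6-H6 and N9-H9.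

Now the forecast. The forecaster pictured the pyridone as a two-ended shuttle that would give H9 to O8 and take H6 onto O4. It reasoned that charges placed so close would be poorly stabilised in the gas phase. It expected that neutralising them would release a great deal of energy despite the cost of the tautomerisation. It concluded that so downhill a step should have a low barrier. It argued that losing zero-point energy in the stretching modes should lower that barrier further. It assumed that entropy would count for little.

On the lengths, the forecaster reasoned that O8 would be the strongest base present. H9 should therefore stand well advanced from N9 toward O8. The forecaster expected N6-H6 to be stretched only moderately beyond its normal length. It thought that O4 would gain basicity as N9 lost its proton.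

That is the forecast on record. I go to the calculation.

Values are gas-phase free energy (298 K and 1 atm, low modes after Grimme), counted from the path's first minimum; at the start of the path the molecules form a single complex. The neural network potential OrbMol v2 produced both geometries and energies.

I want lengths, and bond orders beside them. Wiberg bond orders were taken from GFN2-xTB.

I begin with the bond that N6 gives up. The reactant has N6-H6 of length 1.05 Å at the path's reactant end. The saddle point has an N6-H6 distance of 1.13 Å in the transition structure. The guess of 1.15 Å for N6-H6 turned out 0.02 Å too long.

Next, the bond that N9 gives up. Its reactant picture shows N9-H9 measuring 1.05 Å at the reactant end. Its saddle-point picture shows N9-H9 at 1.35 Å at the saddle point. The forecast of 1.35 Å for N9-H9 turned out right to the printed digit.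

I set the two breaking bonds side by side. N6-H6 in the transition state, 1.13 Å, is shorter than N9-H9, 1.35 Å.

What about the two bonds that form? O8-H9 at the saddle point, 1.15 Å, is shorter than H6-O4, 1.42 Å. The product has O8-H9 at 1.00 Å at the product end and H6-O4 at 0.99 Å at the product end of the path.

How far has each bond changed at the transition state? I read the breaking pair: N6-H6 with a bond order of 0.63 in the transition state and N9-H9 with a bond order of 0.36. I read the forming pair: O8-H9 with a bond order of 0.50 and H6-O4 with a bond order of 0.24. The pyridone's carbon-oxygen bond stands as O4-C2 with a bond order of 1.36.

Now the energies. The step has a reaction energy of -3.2 kcal/mol, from one end of the path to the other, where the products stay together as one complex. The climb comes out as a 1.1 kcal/mol barrier. The blind guess of 3.0 kcal/mol for the barrier came out 1.9 kcal/mol too high. Just one starting arrangement and conformer of the partners was followed. The potential stands in for ωB97M-V/def2-TZVPD. To agree with DFT on similar steps, the energy of the saddle point was lowered by three tenths of a kcal/mol.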